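In `C[N-:8][N+:2]#[C:4]C(F)(F)F.OC[C:6]#[CH:3]>>C[n:8]1[n:2][c:4](C(F)(F)F)[c:6](CO)[cH:3]1` I can see that C4-C6 and N8-C3 have to be made, but what has to be broken, and how high is the barrier?

The step drawn here, read from left to right, is a 1,3-dipolar cycloaddition of a nitrile imine to an alkyne. Two bonds form, C4-C6 and N8-C3, and no bond breaks: every atom on the left side of the arrow is still there on the right.

Look at the molecules one at a time. On the left stands `C[N-:8][N+:2]#[C:4]C(F)(F)F`, which offers a chain of three reacting atoms: N8, N2 and C4. N8 carries a methyl group and the formal negative charge. N2, in the middle of the chain, carries the formal positive charge and has no substituent; it is joined to N8 by a single bond and to C4 by a triple bond. C4 carries the trifluoromethyl group.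

Its partner is `[CH:3]#[C:6]CO`, whose two reacting atoms share the triple bond C6-C3. C6 carries a hydroxymethyl group, and C3, the terminal carbon of the alkyne, carries a hydrogen.

The new bonds link the two ends of the chain to the two ends of the triple bond: C4 goes to C6 and N8 goes to C3. On the right side of the arrow, N2-N8, C4-N2 and C6-C3 are all ring bonds.

The product, `C[n:8]1[cH:3][c:6](CO)[c:4](C(F)(F)F)[n:2]1`, is a pyrazole with a new five-membered ring of N8, N2, C4, C6 and C3. The formal charges of the left side are gone, and the trifluoromethyl and hydroxymethyl groups now stand on neighbouring ring atoms, C4 and C6.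

The geometries come from B3LYP-D3(BJ)/def2-SVP; the barriers, electronic energies in the gas phase, count from the separated molecules. Between B3LYP-D3(BJ)/def2-SVP and B3LYP-D3(BJ)/def2-TZVP this step's barrier moves by +3.5 kcal/mol: from 2.5 kcal/mol to 6.0 kcal/mol. That move has a median of +2.5 kcal/mol in its class (107 steps computed alike) and runs from +1.9 kcal/mol to +3.6 kcal/mol in eight of ten: this step lies inside that span. For a next step of this class computed alike: add the class's median to the barrier at B3LYP-D3(BJ)/def2-SVP and allow for 1.1 kcal/mol: in eight of ten or more of these steps the sum lay that near the barrier at B3LYP-D3(BJ)/def2-TZVP. For this step too the sum came within the allowance: 5.0 kcal/mol, 1.0 kcal/mol from its barrier at B3LYP-D3(BJ)/def2-TZVP; without the median added the miss is 3.5 kcal/mol; this step is one of the 107 steps counted.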